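`CC(=O)/[CH:3]=[N+:2](/C)[O-:1].C[Se][CH:7]=[CH2:5]`

Two bonds have to be made: C3-C5 forms between the carbon end of `CC(=O)/[CH:3]=[N+:2](/C)[O-:1]` and the methylene end of `C[Se][CH:7]=[CH2:5]`, and O1-C7 forms between the oxide oxygen and the carbon that bears the methylselanyl group. No bond of either molecule is cut. In the drawn structures C3-N2 drops to a single bond, and C5-C7 drops to a single bond as well. N2 carries a formal positive charge and O1 a formal negative charge on the reactant side; in the product `C[Se][C@@H:7]1[O:1][N:2](C)[C@H:3](C(C)=O)[CH2:5]1` both atoms are drawn neutral. C3 keeps its acetyl group and N2 its methyl group. The product is a ring of five atoms, drawn as O1, N2, C3, C5 and C7, so the acetyl group and the selenium substituent stand on the two carbons that flank the methylene C5.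

At the saddle point the reacting atoms form a ring of five atoms, and its shape is exo, with the acetyl carbonyl group s-trans to the reacting C3-N2 double bond. The saddle point and the minima on both sides were optimised at B3LYP-D3(BJ)/def2-SVP in the gas phase; each further level is a single point on those geometries. Three questions remain open. How high is the barrier at the level of the geometries? What does each of the other levels give for the same saddle point? By how much does each of them differ from the starting value?

An energy needs its convention stated beforehand: what follows is electronic energy at B3LYP-D3(BJ)/def2-SVP in the gas phase wherever nothing else is named, with each barrier counted from the separated molecules. With the geometries' own level, the approach of the two molecules costs a barrier of 7.2 kcal/mol in electronic energy above the separated molecules at B3LYP-D3(BJ)/def2-SVP in the gas phase. Keeping the same functional and taking the other basis set yields a barrier of 11.9 kcal/mol in electronic energy above the separated molecules at B3LYP-D3(BJ)/def2-TZVP//B3LYP-D3(BJ)/def2-SVP in the gas phase. The next single point returns a barrier of 13.3 kcal/mol in electronic energy above the separated molecules at M06-2X/def2-TZVP//B3LYP-D3(BJ)/def2-SVP in the gas phase. The remaining level assigns to the saddle point a barrier of 10.0 kcal/mol in electronic energy above the separated molecules at PBE0-D3(BJ)/def2-TZVP//B3LYP-D3(BJ)/def2-SVP in the gas phase.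

The reaction energies are taken in the same order of levels. Closing the ring comes with a reaction energy of -28.5 kcal/mol in electronic energy between the separate, relaxed molecules of the two sides at B3LYP-D3(BJ)/def2-SVP in the gas phase. The change of basis set alone leads to a reaction energy of -21.6 kcal/mol in electronic energy between the separate, relaxed molecules of the two sides at B3LYP-D3(BJ)/def2-TZVP//B3LYP-D3(BJ)/def2-SVP in the gas phase. Then comes a reaction energy of -31.0 kcal/mol in electronic energy between the separate, relaxed molecules of the two sides at M06-2X/def2-TZVP//B3LYP-D3(BJ)/def2-SVP in the gas phase. The list closes with a reaction energy of -30.1 kcal/mol in electronic energy between the separate, relaxed molecules of the two sides at PBE0-D3(BJ)/def2-TZVP//B3LYP-D3(BJ)/def2-SVP in the gas phase.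

What remains is the distance of each barrier from the value at the geometries' own level. In electronic energy in the gas phase, the change from B3LYP-D3(BJ)/def2-SVP to B3LYP-D3(BJ)/def2-TZVP//B3LYP-D3(BJ)/def2-SVP raises the barrier, counted from the separated molecules, by 4.6 kcal/mol. In electronic energy in the gas phase, the change from B3LYP-D3(BJ)/def2-SVP to M06-2X/def2-TZVP//B3LYP-D3(BJ)/def2-SVP raises the barrier, counted from the separated molecules, by 6.0 kcal/mol. In electronic energy in the gas phase, the change from B3LYP-D3(BJ)/def2-SVP to PBE0-D3(BJ)/def2-TZVP//B3LYP-D3(BJ)/def2-SVP raises the barrier, counted from the separated molecules, by 2.8 kcal/mol.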